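How high is the barrier of this step, and what number should I quote for it?

Look at the groups in `CC[N:9]=[C:2]=[N:8]CC.C[C:5](=[O:3])[OH:1]>>CC[NH:9]/[C:2](=[N:8]/CC)[O:3][C:5](C)=[O:1]`. An ethyl group sits on each of N9 and N8, and C2 stands between those two nitrogens with a double bond to each. The acid carries a methyl group on C5, with the carbonyl oxygen O3 and the hydroxyl oxygen O1 beside it, and H1 sits on O1. C2-O3 and N9-H1 form, and O1-H1 breaks. In the drawn product, C5-O1 rises to a double bond, while O3-C5 and N9-C2 each drop to a single bond. As drawn, from left to right, this step is an addition of a carboxylic acid to a carbodiimide over a ring of six, giving the O-acylisourea.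

Before any calculation, what could be said from these structures? The forecaster reasoned that such a ring would let the proton transfer and the carbon-oxygen bond formation run together. One would expect a barrier beneath that of a four-centred addition of a simple alcohol. The forecaster judged C2 strongly electrophilic and the ethyl groups too mild to block the attack. For the overall energy, the forecaster reasoned that a carbon-nitrogen pi bond and an oxygen-hydrogen bond would be traded for a carbon-oxygen bond and a nitrogen-hydrogen bond. It argued that the conjugated isourea should lie distinctly beneath the cumulene.

Now for the numbers, and one convention to begin with. The level is ωB97M-V/def2-TZVP//B3LYP-D3(BJ)/def2-SVP in the gas phase and the energies are given in electronic energy, unless something else is named; a barrier is counted from the separated molecules. On that convention the calculation gives a 6.3 kcal/mol barrier in electronic energy above the separated molecules at ωB97M-V/def2-TZVP//B3LYP-D3(BJ)/def2-SVP in the gas phase. The blind forecast of 16.0 kcal/mol for the barrier in electronic energy above the separated molecules at ωB97M-V/def2-TZVP//B3LYP-D3(BJ)/def2-SVP in the gas phase was 9.7 kcal/mol too high.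

That is one saddle point with one kind of energy, and you can change the kind. Zero-point energy is the vibrational energy that a molecule keeps even at absolute zero. Including it brings a 5.7 kcal/mol barrier in electronic energy with zero-point energy above the separated molecules at ωB97M-V/def2-TZVP//B3LYP-D3(BJ)/def2-SVP in the gas phase. Enthalpy comes next, with a 5.2 kcal/mol barrier in enthalpy above the separated molecules at ωB97M-V/def2-TZVP//B3LYP-D3(BJ)/def2-SVP in the gas phase. Free energy then brings a 17.9 kcal/mol barrier in free energy (harmonic, 1 atm) above the separated molecules at ωB97M-V/def2-TZVP//B3LYP-D3(BJ)/def2-SVP in the gas phase. Treating the low modes separately gives an 18.7 kcal/mol barrier in free energy (low modes after Grimme, 1 atm) above the separated molecules at ωB97M-V/def2-TZVP//B3LYP-D3(BJ)/def2-SVP in the gas phase. The standard state enters with a 16.0 kcal/mol barrier in free energy (harmonic, 1 M) above the separated molecules at ωB97M-V/def2-TZVP//B3LYP-D3(BJ)/def2-SVP in the gas phase. Both treatments combined give a 16.8 kcal/mol barrier in free energy (low modes after Grimme, 1 M) above the separated molecules at ωB97M-V/def2-TZVP//B3LYP-D3(BJ)/def2-SVP in the gas phase.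

You can also move the zero. The two partners form a complex at the reactant end of the path, and the count can start there. From that minimum the calculation reports a 17.5 kcal/mol barrier in electronic energy above the complex of the two partners at ωB97M-V/def2-TZVP//B3LYP-D3(BJ)/def2-SVP in the gas phase. The same start carries a 16.8 kcal/mol barrier in free energy (harmonic, 1 M) above the complex of the two partners at ωB97M-V/def2-TZVP//B3LYP-D3(BJ)/def2-SVP in the gas phase. Counted from the complex of the two partners the barrier in electronic energy at B3LYP-D3(BJ)/def2-SVP in the gas phase is 15.9 kcal/mol higher than counted from the separated molecules. Keep basis-set superposition in mind: with a double-zeta basis, partners that sit close use each other's basis functions, so the complex and the saddle point both come out a few kcal/mol too low relative to the separated molecules.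

Where does the step lead? The path ends with a reaction energy of -7.0 kcal/mol in electronic energy between the minima at the two ends of the path at ωB97M-V/def2-TZVP//B3LYP-D3(BJ)/def2-SVP in the gas phase. The same minima show a reaction energy of -5.2 kcal/mol in electronic energy between the minima at the two ends of the path at B3LYP-D3(BJ)/def2-SVP in the gas phase. The separate molecules show a reaction energy of -18.1 kcal/mol in electronic energy between the separate, relaxed molecules of the two sides at ωB97M-V/def2-TZVP//B3LYP-D3(BJ)/def2-SVP in the gas phase. The blind forecast of -17.0 kcal/mol for the reaction energy in electronic energy between the separate, relaxed molecules of the two sides at ωB97M-V/def2-TZVP//B3LYP-D3(BJ)/def2-SVP in the gas phase was 1.1 kcal/mol too high, which counts as a hit.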